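`Cl[Si:2]Cl.C[SiH:6](C)C1CCCC1`

Notes to self, one saddle point at several levels. Look at the atoms first. Si2 carries two chlorines and nothing else. Si6 carries two methyl groups, a cyclopentyl ring and H6, and that hydrogen is the only thing on Si6 that changes place.

The reaction as drawn: `Cl[Si:2]Cl.C[SiH:6](C)C1CCCC1>>C[Si:6](C)(C1CCCC1)[SiH:2](Cl)Cl`

Reading the two sides against each other: Si2-Si6 forms, Si2-H6 forms, Si6-H6 breaks. So two bonds form and one breaks. Si2 then bears both chlorines, the former H6 and Si6, while Si6 keeps its two methyl groups and the cyclopentyl ring.

The step drawn here, read from left to right, is an insertion of a silylene into the Si-H bond of a hydrosilane.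

The saddle point and the minima on both sides were optimised at B3LYP-D3(BJ)/def2-SVP. Every other level here is a single point on those geometries. Open questions: how high is the barrier at the geometry's own level, what does each single point give, and how far does each one sit from that reference?

What follows is electronic energy at B3LYP-D3(BJ)/def2-SVP in the gas phase, with each barrier counted from the separated molecules, wherever nothing else is named.

At the geometry's own level, the calculation gives a barrier of 10.7 kcal/mol in electronic energy above the separated molecules at B3LYP-D3(BJ)/def2-SVP in the gas phase. Now the single points, one functional after the other and one basis set after the other. The first comes out with a barrier of 11.7 kcal/mol in electronic energy above the separated molecules at B3LYP-D3(BJ)/6-31G(d)//B3LYP-D3(BJ)/def2-SVP in the gas phase. The second yields a barrier of 11.6 kcal/mol in electronic energy above the separated molecules at B3LYP-D3(BJ)/def2-TZVP//B3LYP-D3(BJ)/def2-SVP in the gas phase. The third has a barrier of 10.6 kcal/mol in electronic energy above the separated molecules at ωB97X-D/6-311+G(d,p)//B3LYP-D3(BJ)/def2-SVP in the gas phase. The fourth ends the series with a barrier of 11.3 kcal/mol in electronic energy above the separated molecules at ωB97X-D/def2-TZVP//B3LYP-D3(BJ)/def2-SVP in the gas phase.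

Now the other end of the step, the product against the starting molecules, in the same order of levels. The geometry's own level has a -39.4 kcal/mol reaction energy in electronic energy between the separate, relaxed molecules of the two sides at B3LYP-D3(BJ)/def2-SVP in the gas phase. The first single point yields a -37.5 kcal/mol reaction energy in electronic energy between the separate, relaxed molecules of the two sides at B3LYP-D3(BJ)/6-31G(d)//B3LYP-D3(BJ)/def2-SVP in the gas phase. The second comes out with a -35.8 kcal/mol reaction energy in electronic energy between the separate, relaxed molecules of the two sides at B3LYP-D3(BJ)/def2-TZVP//B3LYP-D3(BJ)/def2-SVP in the gas phase. The third has a -39.4 kcal/mol reaction energy in electronic energy between the separate, relaxed molecules of the two sides at ωB97X-D/6-311+G(d,p)//B3LYP-D3(BJ)/def2-SVP in the gas phase. The fourth gives a -37.4 kcal/mol reaction energy in electronic energy between the separate, relaxed molecules of the two sides at ωB97X-D/def2-TZVP//B3LYP-D3(BJ)/def2-SVP in the gas phase.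

Back to the barrier, for the shifts against the reference, taken in that order again. For the first single point, with B3LYP-D3(BJ)/def2-SVP as the reference, B3LYP-D3(BJ)/6-31G(d)//B3LYP-D3(BJ)/def2-SVP moves the barrier, counted from the separated molecules, by no more than 1.0 kcal/mol, in electronic energy in the gas phase: the two values count as about the same. For the second, with B3LYP-D3(BJ)/def2-SVP as the reference, B3LYP-D3(BJ)/def2-TZVP//B3LYP-D3(BJ)/def2-SVP moves the barrier, counted from the separated molecules, by no more than 0.9 kcal/mol, in electronic energy in the gas phase: the two values count as about the same. For the third, with B3LYP-D3(BJ)/def2-SVP as the reference, ωB97X-D/6-311+G(d,p)//B3LYP-D3(BJ)/def2-SVP moves the barrier, counted from the separated molecules, by no more than 0.1 kcal/mol, in electronic energy in the gas phase: the two values count as about the same. For the fourth, with B3LYP-D3(BJ)/def2-SVP as the reference, ωB97X-D/def2-TZVP//B3LYP-D3(BJ)/def2-SVP moves the barrier, counted from the separated molecules, by no more than 0.6 kcal/mol, in electronic energy in the gas phase: the two values count as about the same.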